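`C/[N+:6]([CH2-:3])=[CH:4]/[C:9](C)=[O:8].c1cc([C:7]#[CH:10])co1`

What happens to the barrier of this ring closure when the acetyl group on C4 of the ylide is replaced by an ethyl group?

Let us take it slowly and begin with what the drawing shows. The acetyl member is `C/[N+:6]([CH2-:3])=[CH:4]/[C:9](C)=[O:8].c1cc([C:7]#[CH:10])co1>>C[N:6]1[CH2:3][C:7](c2ccoc2)=[CH:10][C@@H:4]1[C:9](C)=[O:8]`, and the ethyl member starts from `[CH2-:3]/[N+:6](C)=[CH:4]\CC` with the same alkyne, `[CH:10]#[C:7]c1ccoc1`. In both ylides N6 carries a methyl group and stands between two carbons. One of them is C3, a methylene end, drawn with the negative charge, while N6 is drawn with the positive charge. The other is C4, which holds one hydrogen and the group that varies. In the alkyne, C7 carries the furan ring and C10 carries a hydrogen. Two bonds form, C4-C10 and C3-C7. The drawn product has a new ring of five atoms. The varied group therefore sits directly on an atom that gains a bond.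

From these structures the forecaster reasoned that the ethyl group would leave the ylide unstabilized and reactive. It reasoned that the acetyl carbonyl would conjugate with C4 and lower the energy of the separated ylide. The forecaster argued that this stabilization would have to be surrendered at the transition state. The forecaster expected the ethyl member to have the lower barrier. The forecaster guessed a size for the gap as well.

The setting, unless another is named: electronic energy, ωB97M-V/def2-TZVP//B3LYP-D3(BJ)/def2-SVP, the gas phase, with a barrier measured from the separated molecules. On the order of the two members, the blind forecast that the ethyl member would have the lower barrier holds: the barrier in electronic energy above the separated molecules at ωB97M-V/def2-TZVP//B3LYP-D3(BJ)/def2-SVP in the gas phase for the ethyl member, 2.4 kcal/mol, is lower than that for the acetyl member, 6.9 kcal/mol. The blind forecast of 3.0 kcal/mol for the gap by which the ethyl member would lie below the other, both barriers taken in electronic energy above the separated molecules at ωB97M-V/def2-TZVP//B3LYP-D3(BJ)/def2-SVP in the gas phase, came out 1.5 kcal/mol too small, which counts as a hit. Set side by side, the barrier in electronic energy above the separated molecules at ωB97M-V/def2-TZVP//B3LYP-D3(BJ)/def2-SVP in the gas phase of the ethyl member lies 4.5 kcal/mol below that of the acetyl member.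

Now look at each transition state, one bond at a time. Charges are IAO charges and bond orders are Wiberg bond orders in the IAO basis, at B3LYP-D3(BJ)/def2-SVP. The bond to ask about now is C4-C10, on the atom that carries the varied group. The two members are about the same in the share of its change in bond order that C4-C10 has made, the charge on C10 and the charge on C7, all at the transition state. At the other new bond, the share of its change in bond order that C3-C7 has made at the transition state of the acetyl member, 26%, is larger than that at the transition state of the ethyl member, 17%. Holding the two new bonds of one member against each other, at the transition state of the acetyl member, C3-C7 and C4-C10 are about equally far along. The transition state is early in both members.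

Next, consider where the step ends. For the two products, the reaction energy in electronic energy between the separate, relaxed molecules of the two sides at ωB97M-V/def2-TZVP//B3LYP-D3(BJ)/def2-SVP in the gas phase for the ethyl member, -86.6 kcal/mol, is lower than that for the acetyl member, -72.3 kcal/mol. For a second look at the barriers, the barrier in electronic energy above the separated molecules at B3LYP-D3(BJ)/def2-SVP in the gas phase for the acetyl member, 4.0 kcal/mol, is higher than that for the ethyl member, -0.7 kcal/mol.

Return now to the two ylide carbons at the transition state. On the carbon that carries the varied group, the charge on C4 at the transition state of the ethyl member, -0.13 e, is more positive than that at the transition state of the acetyl member, -0.18 e. At the methylene end, the charge on C3 at the transition state of the acetyl member, -0.21 e, is more positive than that at the transition state of the ethyl member, -0.32 e.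

How does the barrier go with the charge on C3 at the transition state?

In this pair the lower barrier in electronic energy above the separated molecules at ωB97M-V/def2-TZVP//B3LYP-D3(BJ)/def2-SVP in the gas phase goes with the more negative charge on C3 at the transition state.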